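`COC(=O)[C:9]1=[CH:4]C[CH:7]=[CH:1]1.CCC[CH:6]=[O:5]`

What sits at the reacting atoms? The first partner is a five-membered ring in which C4 and C7, the two ends of the diene, are linked through a methylene group. The ester group stands on C9, next to C4, while C1 and C7 carry hydrogen alone. The second partner has a propyl group on C6, and C6 is double-bonded to O5. The step as drawn is `COC(=O)[C:9]1=[CH:4]C[CH:7]=[CH:1]1.CCC[CH:6]=[O:5]>>CCC[C@@H:6]1[C@@H:4]2C[C@@H:7]([CH:1]=[C:9]2C(=O)OC)[O:5]1`.

The step drawn here, read from left to right, is a hetero-Diels-Alder reaction of a diene with a heterodienophile.

What has to change? Two bonds form, C4-C6 and C7-O5. C9-C1 rises to a double bond. C4-C9 drops to a single bond, C1-C7 drops to a single bond, and C6-O5 drops to a single bond. At the transition state the reacting atoms form a ring of six atoms, and with the propyl group as reference its shape is exo.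

How high is the barrier to that saddle point? Any answer must first say which kind of energy it uses and where its count begins. The convention comes first: here the level is ωB97M-V/def2-TZVP//B3LYP-D3(BJ)/def2-SVP in the gas phase, energies are told in electronic energy and a barrier is measured from the separated molecules, save where something else is named. The bare starting value is a barrier of 23.4 kcal/mol at ωB97M-V/def2-TZVP//B3LYP-D3(BJ)/def2-SVP in the gas phase, in electronic energy, above the separated molecules.

What happens once the nuclei have their zero-point motion? The calculation then arrives at a barrier of 25.8 kcal/mol at ωB97M-V/def2-TZVP//B3LYP-D3(BJ)/def2-SVP in the gas phase, in electronic energy with zero-point energy, above the separated molecules. The next kind along the way brings a barrier of 24.9 kcal/mol at ωB97M-V/def2-TZVP//B3LYP-D3(BJ)/def2-SVP in the gas phase, in enthalpy, above the separated molecules.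

Is that the quantity a rate constant answers to? The quantity that enters the rate constant is the difference between the transition state and its starting point at a given temperature and pressure, with all thermal motion counted in. The first such value is a barrier of 39.2 kcal/mol at ωB97M-V/def2-TZVP//B3LYP-D3(BJ)/def2-SVP in the gas phase, in free energy (harmonic, 1 atm), above the separated molecules. What of the low modes, whose handling must also be named? Their treatment brings a barrier of 39.9 kcal/mol at ωB97M-V/def2-TZVP//B3LYP-D3(BJ)/def2-SVP in the gas phase, in free energy (low modes after Grimme, 1 atm), above the separated molecules. And the standard state? With those low modes, the other standard state brings a barrier of 38.0 kcal/mol at ωB97M-V/def2-TZVP//B3LYP-D3(BJ)/def2-SVP in the gas phase, in free energy (low modes after Grimme, 1 M), above the separated molecules. The harmonic counterpart stands at a barrier of 37.3 kcal/mol at ωB97M-V/def2-TZVP//B3LYP-D3(BJ)/def2-SVP in the gas phase, in free energy (harmonic, 1 M), above the separated molecules.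

All of these begin from the separated molecules. The reactant end of the path, though, is a complex of the two partners, and that minimum is a starting point of its own. Counting from it, the calculation has a barrier of 28.8 kcal/mol at ωB97M-V/def2-TZVP//B3LYP-D3(BJ)/def2-SVP in the gas phase, in electronic energy, above the complex of the two partners. The free energy from that same zero is a barrier of 31.8 kcal/mol at ωB97M-V/def2-TZVP//B3LYP-D3(BJ)/def2-SVP in the gas phase, in free energy (low modes after Grimme, 1 M), above the complex of the two partners.

How far apart do the two zeros lie? Counted from the complex of the two partners the barrier in electronic energy at B3LYP-D3(BJ)/def2-SVP in the gas phase is 7.3 kcal/mol higher than counted from the separated molecules. One caution: in a basis of this size each partner borrows the other's basis functions once the two are close, which lowers the complex and the transition state by a few kcal/mol against the separated molecules (basis-set superposition).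

Where does the step lead? The path has a reaction energy of -1.4 kcal/mol at B3LYP-D3(BJ)/def2-SVP in the gas phase, in electronic energy, between the minima at the two ends of the path. The step has a reaction energy of -5.0 kcal/mol at ωB97M-V/def2-TZVP//B3LYP-D3(BJ)/def2-SVP in the gas phase, in electronic energy, between the minima at the two ends of the path.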